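Read off the drawings first: the furan `CO[c:2]1[cH:9][cH:3][cH:8]o1` carries a methoxy group on C2, and the furan `CCc1ccco1` carries an ethyl group on that same carbon. Everything else is identical. The partner in both cases is `N#C/[CH:4]=[CH:5]\C#N`, with a cyano group on each of C4 and C5. For my own reference, the methoxy case in full: `CO[c:2]1o[cH:8][cH:3][cH:9]1.N#C/[CH:4]=[CH:5]\C#N>>CO[C@:2]12O[C@H:8]([CH:3]=[CH:9]1)[C@@H:5](C#N)[C@H:4]2C#N`. Two bonds form, C2-C4 and C8-C5. The varied group sits directly on C2, an atom that gains a bond, and in the product C2 is a bridgehead still carrying that group. C8, on the other side of the ring oxygen, carries only a hydrogen.

The forecaster reasoned that the barrier would depend mainly on how well the furan donates electron density to the partner. The forecaster judged ethyl a weak donor. It thought methoxy a far stronger donor through its oxygen lone pair. It reasoned that this group should also stabilise the positive charge building up at C2. It expected the donor to stabilise the free furan somewhat too, but it judged that effect outweighed by the gain at the transition state. The forecaster concluded that the methoxy member would have the lower barrier and it also put a number on the gap.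

Unless something else is named, an energy here is an electronic energy at ωB97M-V/def2-TZVP on geometries from B3LYP-D3(BJ)/def2-SVP in the gas phase, and a barrier is counted from the separated molecules. The members are compared by their exo transition states, and the endo ones are left out. On direction, the blind forecast that the methoxy member would have the lower barrier holds: the barrier in electronic energy above the separated molecules at ωB97M-V/def2-TZVP//B3LYP-D3(BJ)/def2-SVP in the gas phase for the methoxy member, 12.6 kcal/mol, is lower than that for the ethyl member, 14.1 kcal/mol. The blind forecast of 3.0 kcal/mol for the gap by which the methoxy member would lie below the other, both barriers taken in electronic energy above the separated molecules at ωB97M-V/def2-TZVP//B3LYP-D3(BJ)/def2-SVP in the gas phase, came out 1.5 kcal/mol too large, which counts as a hit. In the calculation, the barrier in electronic energy above the separated molecules at ωB97M-V/def2-TZVP//B3LYP-D3(BJ)/def2-SVP in the gas phase of the methoxy member lies 1.5 kcal/mol below that of the ethyl member.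

Now the two transition states, one bond at a time. The group stands on C2. The bond to look at next is C2-C4. In the optimised structures, C2-C4 at the transition state of the methoxy member, 2.44 Å, is longer than that bond at the transition state of the ethyl member, 2.20 Å. Then comes the other forming bond, at the carbon with the hydrogen. C8-C5 at the transition state of the ethyl member, 2.00 Å, is longer than that bond at the transition state of the methoxy member, 1.87 Å.

Distances are one measure of progress, and bond orders are another. Bond orders are Wiberg bond orders in the IAO basis, at B3LYP-D3(BJ)/def2-SVP. Looking at both forming bonds at once, the mean share of their change in bond order that the two forming bonds have made at the transition state of the ethyl member, 49%, and that at the transition state of the methoxy member, 45%, are about the same. Within a single transition state, at the transition state of the methoxy member, C8-C5 is further along than C2-C4. How evenly do the two bonds change? The synchronicity at the transition state of the methoxy member, 0.59, is smaller than that at the transition state of the ethyl member, 0.88. And where on the path do the two saddle points sit? The transition state is central in both members.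

Where does the step end? The reaction energy in electronic energy between the separate, relaxed molecules of the two sides at ωB97M-V/def2-TZVP//B3LYP-D3(BJ)/def2-SVP in the gas phase for the ethyl member, -14.7 kcal/mol, and that for the methoxy member, -15.6 kcal/mol, are about the same. As a check on the two barriers, the barrier in electronic energy above the separated molecules at B3LYP-D3(BJ)/def2-SVP in the gas phase for the ethyl member, 12.5 kcal/mol, is higher than that for the methoxy member, 9.5 kcal/mol.

Does the barrier go along with the C8-C5 distance at the transition state?

In this pair the lower barrier in electronic energy above the separated molecules at ωB97M-V/def2-TZVP//B3LYP-D3(BJ)/def2-SVP in the gas phase goes with the shorter C8-C5 distance at the transition state.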